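The starting material is a carbamate ester of hydroxyacetaldehyde: an amino group on a carbonyl carbon, whose ester oxygen carries a methylene group, and that methylene carries an aldehyde. The products are a three-membered lactone and formamide.

`O=[C:3](O[CH2:5][CH:9]=O)[NH2:7]>>O=[C:3]1O[CH2:5]1.O=[CH:9][NH2:7]`

Two bonds form, C5-C3 and N7-C9, and two bonds break, C5-C9 and C3-N7. For the far side of this exchange, the product end of the path is one complex in which the product molecules lie side by side.

The Wiberg bond orders (IAO basis, at B3LYP-D3(BJ)/def2-SVP) of the bonds that change, each at the reactant end of the path, at the transition state and at the product end: C5-C3 0.00, 0.41, 0.96; N7-C9 0.01, 0.78, 1.29; C5-C9 0.97, 0.28, 0.00; C3-N7 1.15, 0.74, 0.00.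

C5-C9 ties the methylene carbon to the aldehyde carbon, and C3-N7 is the carbamate's link from carbonyl carbon to amino nitrogen; among the bonds that form or break the one furthest along at the transition state is C5-C9, which breaks, at 71% of its change in bond order; the one least far along is C3-N7, which breaks, at 36%.

A synchronicity of 1 would mean that the bonds that form or break (C5-C3, N7-C9, C5-C9 and C3-N7) have all gone through the same share of their change in bond order at the transition state; it is 0.83.

The IAO charges on the labelled atoms, at B3LYP-D3(BJ)/def2-SVP, in e, again at the reactant end of the path, the transition state and the product end: C5 -0.10, -0.27, -0.14; C9 0.25, 0.29, 0.32; N7 -0.52, -0.31, -0.47; C3 0.58, 0.57, 0.54.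

N7 is the amino nitrogen, which leaves the carbamate carbonyl for the aldehyde carbon, and C5 is the methylene carbon next to the ester oxygen, which ends up in the lactone ring. In the calculation, N7 is more positive at the transition state than at either end of the path: by 0.21 e than at the reactant end, by 0.16 e than at the product end; C5 is more negative at the transition state than at either end of the path: by 0.17 e than at the reactant end, by 0.13 e than at the product end.

Reactant end of the path, transition state, product end: in that order, the sum of the Wiberg orders of the changing bonds that end at one atom: N7 (N7-C9 and C3-N7): 1.16, 1.52, 1.29, the transition state's the highest of the three; C5 (C5-C3 and C5-C9): 0.97, 0.69, 0.96, the transition state's the lowest of the three.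

Highest at the transition state, by 0.10 or more against both ends, in 97, neither highest nor lowest by that much in 2, lowest in 1: that is how the sum of the orders of an atom's changing bonds stands in every 100 labelled nitrogen and oxygen atoms, in the steps computed for this set as this one was, that have two or more such bonds and are more positive at the transition state than at either end of the path; N7 is among the 97 with the highest sum at the transition state.

For this swap of partners among the four reacting atoms C3, C5, C9 and N7, the calculation gives a barrier in electronic energy above the minimum at the reactant end of the path at ωB97M-V/def2-TZVP//B3LYP-D3(BJ)/def2-SVP in the gas phase that comes to 78.4 kcal/mol.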